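`C[N+:6](C)([O-:5])[CH2:3][C:2]#[C:9]C1CCCC1>>C[N:6](C)[O:5][C:9](C1CCCC1)=[C:2]=[CH2:3]`

`COC(OC)[C:9]#[C:2][CH2:3][N+:6](C)(C)[O-:5]>>COC(OC)[C:9](=[C:2]=[CH2:3])[O:5][N:6](C)C`

Each of the two reactions drawn here, read from left to right, is a [2,3] shift of propargylamine N-oxides to O-allenyl hydroxylamines.

The single change between the two structures is the group on C9: a cyclopentyl ring in the cyclopentyl member, a dimethoxymethyl group in the dimethoxymethyl member. The cyclopentyl group is a saturated ring of five carbons, joined to the alkyne through one ring carbon. The dimethoxymethyl group is one carbon carrying a hydrogen and two methoxy groups, and that carbon is the attachment point. Everything else is shared. Each reactant is a tertiary amine oxide: N6 bears two methyl groups, the oxygen O5 and the methylene carbon C3, with a formal plus charge on N6 and a formal minus charge on O5. C3 is joined to the alkyne carbon C2, and C2 is triple-bonded to C9. In both reactions C9-O5 forms and C3-N6 breaks, in the same step. C2-C3 rises to a double bond, and C9-C2 goes from triple to double. The varied group stands directly on C9, a reacting atom. Each product is an uncharged allene, with C3 as the methylene end, C2 in the middle and C9 at the substituted end, where the group and O5 sit; O5 stays bonded to N6, now a neutral dimethylamino nitrogen.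

No lower barrier is named where the two lie within 1.0 kcal/mol; each structure is the one optimised at B3LYP-D3(BJ)/def2-SVP, whatever the level of its energy; the two barriers have the same kind of zero: the reactant at its lowest located minimum; all barriers here are electronic energies in the gas phase.

At M06-2X/def2-TZVP one finds a barrier of 25.3 kcal/mol for the cyclopentyl member and of 24.1 kcal/mol for the dimethoxymethyl member: the two lie 1.2 kcal/mol apart, and the dimethoxymethyl member has the lower barrier.

For the cyclopentyl member the barrier at ωB97M-V/def2-TZVP is 22.5 kcal/mol, for the dimethoxymethyl member it is 21.7 kcal/mol: the two lie 0.8 kcal/mol apart, too close to call.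

Between M06-2X/def2-TZVP and ωB97M-V/def2-TZVP the two barriers move by -2.8 kcal/mol (the cyclopentyl member) and -2.4 kcal/mol (the dimethoxymethyl member); the gap between the two, counted as the dimethoxymethyl member's barrier less the cyclopentyl member's, changes from -1.2 kcal/mol to -0.8 kcal/mol, by 0.4 kcal/mol.

Across 46 counted pairs of 36 reactions in this class, a gap moves by 0.2 kcal/mol in the median where a barrier moves by 1.4 kcal/mol (sizes alone), and by 0.3 kcal/mol or less in eight pairs of ten; of the 22 pairs whose gap is called at M06-2X/def2-TZVP, the order at ωB97M-V/def2-TZVP is the same in 18, the reverse in none and too close to call in 4; this pair is among those counted.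

Should a further pair of this class come up, the estimate of the gap at ωB97M-V/def2-TZVP is the gap at M06-2X/def2-TZVP, to within 0.3 kcal/mol in eight cases of ten; a single barrier is another matter: its median move, 1.4 kcal/mol, is at least twice the gap's, 0.2 kcal/mol; none of these numbers says how accurate either level is.

This pair's gap moves by 0.4 kcal/mol, beyond the allowance of 0.3 kcal/mol; the pair's order, called at M06-2X/def2-TZVP, comes too close to call at ωB97M-V/def2-TZVP.

How often such an estimate holds was counted on some computed cases of the class; for further cases it may hold less often.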